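Notes for later, on one saddle point. Start from the drawing: `COC[c:3]1nc[cH:7][n:5][n:4]1.CO[C:6]#[CH:1]>>COC[c:3]1nc[cH:7][c:6](OC)[cH:1]1.[N:5]#[N:4]`. On the left is a six-membered ring with three nitrogens. C3 carries a methoxymethyl group and is bonded to N4, and N4 is bonded to N5, which is bonded to C7. C7 carries a hydrogen. The third ring nitrogen is also bonded to C3, and the one unlabelled ring carbon joins that nitrogen to C7. In the alkyne, C6 carries a methoxy group and the terminal carbon C1 carries a hydrogen. On the right stands a six-membered ring with one nitrogen, with the methoxymethyl group still on C3 and the methoxy group still on C6, and N4 and N5 have left as dinitrogen. Two bonds form, C3-C1 and C7-C6. Two bonds break, C3-N4 and N5-C7.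

The step drawn here, read from left to right, is a Diels-Alder reaction of a triazine or pyridazine with an alkyne in which dinitrogen leaves in the same kinetic step. From the saddle point the path followed at this level leads down to the aromatic ring and dinitrogen and passes the bicyclic adduct's geometry without stopping at a minimum.

The saddle point and the minima on both sides were optimised at B3LYP-D3(BJ)/def2-SVP, and each other level here is a single point on those geometries. Three things are open. How high is the saddle point at the geometry's own level? What do the other two levels give for the same structures? How large is the shift in each case?

Unless the sentence names something else, read every energy as electronic energy at B3LYP-D3(BJ)/def2-SVP in the gas phase and every barrier as measured from the separated molecules. The geometry's own level gives the step a barrier of 15.8 kcal/mol above the separated molecules, in electronic energy at B3LYP-D3(BJ)/def2-SVP in the gas phase. Between the two ends of the step lies a reaction energy of -111.9 kcal/mol between the separate, relaxed molecules of the two sides, in electronic energy at B3LYP-D3(BJ)/def2-SVP in the gas phase.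

Now the single points, one level at a time. The first of them gives the saddle point a barrier of 21.0 kcal/mol above the separated molecules, in electronic energy at M06-2X/def2-TZVP//B3LYP-D3(BJ)/def2-SVP in the gas phase. Going from B3LYP-D3(BJ)/def2-SVP to M06-2X/def2-TZVP//B3LYP-D3(BJ)/def2-SVP, in electronic energy in the gas phase, raises the barrier, counted from the separated molecules, by 5.2 kcal/mol. What about the two ends of the step? The same single points carry a reaction energy of -112.9 kcal/mol between the separate, relaxed molecules of the two sides, in electronic energy at M06-2X/def2-TZVP//B3LYP-D3(BJ)/def2-SVP in the gas phase.

And the remaining level? Its single point on the saddle point gives a barrier of 21.8 kcal/mol above the separated molecules, in electronic energy at ωB97X-D/6-311+G(d,p)//B3LYP-D3(BJ)/def2-SVP in the gas phase. Going from B3LYP-D3(BJ)/def2-SVP to ωB97X-D/6-311+G(d,p)//B3LYP-D3(BJ)/def2-SVP, in electronic energy in the gas phase, raises the barrier, counted from the separated molecules, by 6.0 kcal/mol. For the two ends of the step, the entry to note down is a reaction energy of -113.4 kcal/mol between the separate, relaxed molecules of the two sides, in electronic energy at ωB97X-D/6-311+G(d,p)//B3LYP-D3(BJ)/def2-SVP in the gas phase.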